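`O=c1o[cH:3][c:2](C(F)(F)F)[cH:1][cH:8]1.[CH:7]#[CH:5]>>O=C1O[C@@H:3]2[C:2](C(F)(F)F)=[CH:1][C@H:8]1[CH:7]=[CH:5]2`

`O=c1o[cH:3][c:2](C(F)(F)F)[cH:1][cH:8]1.CS[C:5]#[CH:7]>>CS[C:5]1=[CH:7][C@H:8]2C(=O)O[C@@H:3]1[C:2](C(F)(F)F)=[CH:1]2`

Read from left to right, both reactions drawn here are of one class: each is a Diels-Alder reaction of a 2-pyrone with an alkyne.

Both the hydrogen member and the methylthio member start from one diene, a pyrone, which is a six-membered cyclic ester. In it, C3 is bonded to the ring oxygen, C8 is bonded to the carbonyl carbon, and a trifluoromethyl group stands on C2. The partner in each reaction is an alkyne with the triple bond C7-C5. In both reactions, C8-C7 forms and C3-C5 forms; no bond breaks as drawn. Within the former pyrone ring, C1-C2 rises to a double bond, C8-C1 drops to a single bond, and C2-C3 drops to a single bond. The triple bond C7-C5 becomes a double bond.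

The one group that is changed stands on C5. The hydrogen member has a hydrogen atom there, and the methylthio member has a methylthio group, attached through its sulfur atom. C5 is itself a reacting atom, one end of the new bond C3-C5. C7 carries a hydrogen atom in both members.

Each product is a bridged bicyclic lactone with C3 and C8 as its bridgeheads. Three bridges of two atoms each join them: the ring oxygen with the carbonyl carbon, C2 with C1, and C5 with C7. In the product of the methylthio member, the methylthio group stands on C5, a carbon of the double bond C7-C5.

The zero of both barriers is the separated molecules; a gap is called only where it is larger than 1.0 kcal/mol; both kinds of energy are computed on one set of geometries, optimised at B3LYP-D3(BJ)/def2-SVP, with the harmonic frequencies from there; the level and the medium stay the same throughout: B3LYP-D3(BJ)/def2-SVP, in the gas phase; the free energies are for 298.15 K, each molecule taken as an ideal gas at 1 atm; the free energy, unlike the electronic energy, counts that two separate molecules give up free motion to reach one saddle point.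

The barriers in electronic energy are 18.4 kcal/mol for the hydrogen member and 15.8 kcal/mol for the methylthio member: the two lie 2.6 kcal/mol apart, and the methylthio member has the lower barrier.

The hydrogen member comes to a barrier of 29.3 kcal/mol in free energy, the methylthio member to one of 29.3 kcal/mol; to the tenth there is no gap: too close to call.

Going from electronic energy to free energy, the barrier of the hydrogen member moves by +10.9 kcal/mol, that of the methylthio member by +13.5 kcal/mol; with its sign, as the methylthio member's barrier less the hydrogen member's, the gap reads -2.6 kcal/mol and then 0.0 kcal/mol: a move of 2.6 kcal/mol.

Taking the counted pairs of the class together, 533 pairs of 315 reactions, the sizes of the moves have these medians: 13.3 kcal/mol for a barrier, 0.6 kcal/mol for a gap; for eight of ten gaps the move is 1.9 kcal/mol or less; of the 344 pairs whose gap is called in electronic energy, the order in free energy is the same in 265, the reverse in 4 and too close to call in 75; the count takes in this pair too.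

Where a further pair of the class comes in, the gap in electronic energy carries over to free energy as it is, within 1.9 kcal/mol in eight cases of ten; the barriers themselves move at least twice as far: 13.3 kcal/mol in the median against 0.6 kcal/mol; these numbers leave aside how near the harmonic treatment comes to the truth.

Here the gap moves by 2.6 kcal/mol, which is beyond the allowance of 1.9 kcal/mol; the methylthio member has the lower barrier in electronic energy; in free energy the two are too close to call.

How often such an estimate holds was counted on some computed cases of the class; for further cases it may hold less often.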